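Notes to self on the formyl shift in `NC(=O)COC=O`. On seeing the structures, the forecaster thought of a four-centre rearrangement. It pictured the formyl group moving from the ether oxygen to the amide carbonyl oxygen while the ether oxygen would close onto the amide carbon.

What the drawings say, before any guessing. The labelled reaction is `N[C:5](C[O:2][CH:4]=O)=[O:1]>>N[C@@:5]1([O:1][CH:4]=O)C[O:2]1`. In the reactant, O2 links the methylene carbon to the formyl carbon C4, and C5 is the amide carbon with its carbonyl oxygen O1. In the product `N[C@@:5]1([O:1][CH:4]=O)C[O:2]1`, C5, the methylene carbon and O2 make a three-membered ring, and C5 also carries the amino group and a formate group through O1. So the bookkeeping is short. C5-O2 forms. O1-C4 forms. O2-C4 breaks. C5-O1 drops to a single bond. The reacting atoms C5, O1, C4 and O2 make a ring of four atoms at the transition state.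

Now the forecaster's chain of thought. The forecaster judged that a four-membered array would give poor orbital alignment for both the acyl transfer and the ring closure. It reasoned that the reactant would be the much more comfortable side, with an intact amide and an ordinary formate ester. The product should pay for giving up the amide carbonyl and for the small ring. The forecaster thought the amino group on C5 could help somewhat by supporting positive character there, and it thought the unhindered formyl carbon could help too. It held that neither would offset the energetic cost of the step. From that cost the forecaster inferred that the transition state should look like the product. It expected the closing ring bond to be substantially made and the old ester bond substantially broken at the saddle point. It expected the barrier to be out of thermal reach.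

On to the calculation, geometry first. The optimised saddle point has 1.95 Å for C5-O2 and 1.47 Å for O1-C4 and 2.23 Å for O2-C4 at the transition state. For reference, the ester bond starts from an O2-C4 distance of 1.34 Å at the reactant end of the path. The two new bonds settle at a C5-O2 distance of 1.40 Å at the product end of the path and an O1-C4 distance of 1.35 Å. Among the two new bonds, O1-C4 at the transition state, 1.47 Å, is shorter than C5-O2, 1.95 Å.

How far has each bond come? A convention is needed here: by bond order is meant the Wiberg bond order in the IAO basis, by charge the IAO charge, at B3LYP-D3(BJ)/def2-SVP. With that, O2-C4 stands at 84% of its change in bond order at the transition state, and O1-C4 stands at 73% of its change in bond order. For the ring closure, C5-O2 stands at 37% of its change in bond order. The carbonyl side shows a C5-O1 bond order of 1.14. Averaged, the three forming and breaking bonds have made 65% of their change in bond order on average. The calculation also gives a synchronicity of 0.79 at the transition state.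

The sequence is worth noting for later. The path runs in two stages through a single transition state, with no minimum between them. Within that, along the path O2-C4 changes before C5-O2, and along the path C5-O2 lags behind O1-C4.

The charges tell where the electrons sit while the formyl group is in transit. O2 goes from -0.32 e on O2 at the reactant end of the path to -0.60 e on O2 at the transition state. O1 goes from -0.46 e on O1 at the reactant end of the path to -0.35 e on O1 at the transition state. The carbon C5 shows 0.43 e on C5 at the reactant end of the path and 0.44 e on C5 at the transition state.

Energies now, with the convention stated once: the level is ωB97M-V/def2-TZVP//B3LYP-D3(BJ)/def2-SVP in the gas phase and the energies are given in electronic energy, unless something else is named; a barrier is counted from the minimum at the reactant end of the path. The calculation gives a 58.6 kcal/mol barrier in electronic energy above the minimum at the reactant end of the path at ωB97M-V/def2-TZVP//B3LYP-D3(BJ)/def2-SVP in the gas phase. Checking the functionals against each other, the same saddle point gives a barrier in electronic energy above the minimum at the reactant end of the path in the gas phase of 58.9 kcal/mol at B3LYP-D3(BJ)/def2-SVP, 60.8 kcal/mol at M06-2X/def2-TZVP and 58.6 kcal/mol at ωB97M-V/def2-TZVP. For the whole step the calculation gives a reaction energy of 37.1 kcal/mol in electronic energy between the minima at the two ends of the path at ωB97M-V/def2-TZVP//B3LYP-D3(BJ)/def2-SVP in the gas phase.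

Verdicts, item by item. On the height of the climb: the blind forecast of 55.0 kcal/mol for the barrier in electronic energy above the minimum at the reactant end of the path at ωB97M-V/def2-TZVP//B3LYP-D3(BJ)/def2-SVP in the gas phase came out 3.6 kcal/mol too low. On the ring-closing bond: the blind forecast of 1.80 Å for C5-O2 at the transition state came out 0.15 Å too short, which counts as a hit. On the ester bond: the forecast of 1.85 Å for O2-C4 came out 0.38 Å too short. On the position of the saddle point: the blind forecast that the transition state would be late holds: the saddle point is late.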